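I start with what is drawn. One molecule is `C1CC1[N+:7](=[CH2:1])[O-:5]`. N7 carries a cyclopropyl ring, a formal positive charge, and two reacting neighbours. One is the methylene carbon C1, drawn with a double bond to N7. The other is O5, which bears the formal negative charge. The second molecule is `N#CC[CH:9]=[CH2:3]`. Its alkene has a free methylene end, C3. The inner carbon C9 carries a methylene group that leads on to the cyano group.

Now the product, `N#CC[C@H:9]1[O:5][N:7](C2CC2)[CH2:1][CH2:3]1`. I see a five-membered ring holding O5, N7, C1, C3 and C9. I commit to the bond list. C1-C3 forms. O5-C9 forms. C1-N7 drops to a single bond. C3-C9 drops to a single bond. The cyanomethyl group ends up on C9, next to O5. The cyclopropyl ring stays on N7, untouched.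

What about the saddle point? There the reacting atoms form a ring of five atoms, and the approach is exo. The saddle point and the minima on both sides were optimised at B3LYP-D3(BJ)/def2-SVP. Every other level is a single point on those geometries.

I need a convention before any energy: what follows is electronic energy at B3LYP-D3(BJ)/def2-SVP in the gas phase wherever nothing else is named, with each barrier counted from the separated molecules.

How high is the barrier at the geometry's own level? The calculation finds a 4.1 kcal/mol barrier in electronic energy above the separated molecules at B3LYP-D3(BJ)/def2-SVP in the gas phase. And across the whole step? I get a reaction energy in electronic energy between the separate, relaxed molecules of the two sides at B3LYP-D3(BJ)/def2-SVP in the gas phase that comes to -33.7 kcal/mol.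

What does each of the other levels say about this one saddle point? I take them name by name. I begin with the level that shares the geometry's basis set. Here the result is a 2.5 kcal/mol barrier in electronic energy above the separated molecules at PBE0-D3(BJ)/def2-SVP//B3LYP-D3(BJ)/def2-SVP in the gas phase. Against the geometry's own level, in electronic energy in the gas phase, the change from B3LYP-D3(BJ)/def2-SVP to PBE0-D3(BJ)/def2-SVP//B3LYP-D3(BJ)/def2-SVP lowers the barrier, counted from the separated molecules, by 1.6 kcal/mol. Its reaction energy comes as a reaction energy in electronic energy between the separate, relaxed molecules of the two sides at PBE0-D3(BJ)/def2-SVP//B3LYP-D3(BJ)/def2-SVP in the gas phase that comes to -40.9 kcal/mol.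

Same functional name, next basis set. On the same geometries I obtain a 6.5 kcal/mol barrier in electronic energy above the separated molecules at PBE0-D3(BJ)/def2-TZVP//B3LYP-D3(BJ)/def2-SVP in the gas phase. For the shift, in electronic energy in the gas phase, the change from B3LYP-D3(BJ)/def2-SVP to PBE0-D3(BJ)/def2-TZVP//B3LYP-D3(BJ)/def2-SVP raises the barrier, counted from the separated molecules, by 2.4 kcal/mol.

Next name. This level returns a 6.1 kcal/mol barrier in electronic energy above the separated molecules at ωB97X-D/def2-SVP//B3LYP-D3(BJ)/def2-SVP in the gas phase. Set against the starting value, in electronic energy in the gas phase, the change from B3LYP-D3(BJ)/def2-SVP to ωB97X-D/def2-SVP//B3LYP-D3(BJ)/def2-SVP raises the barrier, counted from the separated molecules, by 2.1 kcal/mol.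

Two levels remain, one functional name with two basis sets. I take them in turn. With the one I find a 5.5 kcal/mol barrier in electronic energy above the separated molecules at M06-2X/6-31G(d)//B3LYP-D3(BJ)/def2-SVP in the gas phase. As for its shift, in electronic energy in the gas phase, the change from B3LYP-D3(BJ)/def2-SVP to M06-2X/6-31G(d)//B3LYP-D3(BJ)/def2-SVP raises the barrier, counted from the separated molecules, by 1.4 kcal/mol. With the other I find an 8.0 kcal/mol barrier in electronic energy above the separated molecules at M06-2X/6-311+G(d,p)//B3LYP-D3(BJ)/def2-SVP in the gas phase. Its reaction energy is a reaction energy in electronic energy between the separate, relaxed molecules of the two sides at M06-2X/6-311+G(d,p)//B3LYP-D3(BJ)/def2-SVP in the gas phase that comes to -37.6 kcal/mol. And for the final shift, in electronic energy in the gas phase, the change from B3LYP-D3(BJ)/def2-SVP to M06-2X/6-311+G(d,p)//B3LYP-D3(BJ)/def2-SVP raises the barrier, counted from the separated molecules, by 3.9 kcal/mol.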